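`FC(F)[C:9](C(F)F)=[O+:5][O-:1].N#Cc1cccc(C[OH:4])c1`

We have two bonds to make and one to break: C9-O4 and O1-H4 have to form and O4-H4 has to break, in `FC(F)[C:9](C(F)F)=[O+:5][O-:1].N#Cc1cccc(C[OH:4])c1>>N#Cc1cccc(C[O:4][C:9](C(F)F)(C(F)F)[O:5][OH:1])c1`. The step drawn here, read from left to right, is an addition of the O-H bond of a single water or alcohol molecule across a carbonyl oxide, computed in the gas phase. On the left, C9 carries two difluoromethyl groups and is drawn double to O5, which bears the formal positive charge, and O5 is joined to O1, which bears the formal negative charge. The alcohol has its H4 on O4, and O4 stands on a methylene carbon attached to a benzene ring that also carries a cyano group. On the right, C9 has four single bonds, to O4, to O5 and to the two difluoromethyl groups, and O1 now carries the former H4. C9-O5 drops to a single bond. The ring and the cyano group stay as drawn. That leaves two things open for us: where on the path the transition state lies, and in what order the bonds change.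

To have energies and bond orders on the board, we fix two conventions. Here the level is B3LYP-D3(BJ)/def2-SVP in the gas phase, energies are told in electronic energy and a barrier is measured from the complex of the two partners, save where something else is named. The bond orders are of Wiberg's kind, in the IAO basis. The atoms to watch are C9, O4, O1 and H4, and in the calculation the point at 2% of the stretch of the path in which the bonds change has an electronic energy at B3LYP-D3(BJ)/def2-SVP in the gas phase of 2.3 kcal/mol above the complex of the two partners, with 2.31 Å for C9-O4 (bond order 0.14), 1.76 Å for O1-H4 (0.12), 0.99 Å for O4-H4 (0.75).

Where does the transition state lie? The transition state lies at 25% of the stretch of the path in which the bonds change. How high is it? The calculation gives a 3.0 kcal/mol barrier in electronic energy above the complex of the two partners at B3LYP-D3(BJ)/def2-SVP in the gas phase. Beside it stands a 2.8 kcal/mol barrier in electronic energy above the complex of the two partners at ωB97M-V/def2-TZVP//B3LYP-D3(BJ)/def2-SVP in the gas phase. How far have the three forming and breaking bonds moved at that point? At the transition state the three forming and breaking bonds stand, on average, at 17% of their change in bond order; under 40% counts as early and over 60% as late, so it is early; the per cent of the stretch measures something else, the place on the way. And how do the two bonds to H4 compare there? At the transition state, O1-H4 and O4-H4 are about equally far along.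

Do O1-H4 and O4-H4 change together along the path, or one after the other? Along the path O1-H4 and O4-H4 change together. Where on the stretch does each of the three bonds reach its midpoint? C9-O4 is half changed at 43% of the stretch of the path in which the bonds change, O1-H4 is half changed at 43% of that stretch, and O4-H4 is half changed at 44% of that stretch.

We look again at C9, O4, O1 and H4: the point at 50% of the stretch of the path in which the bonds change has an electronic energy at B3LYP-D3(BJ)/def2-SVP in the gas phase of 7.1 kcal/mol below the complex of the two partners, with 1.89 Å for C9-O4 (bond order 0.62), 1.05 Å for O1-H4 (0.64), 1.44 Å for O4-H4 (0.23). At 50% of that stretch the path is not yet at its end: the energy there lies 34.1 kcal/mol above the minimum at the product end of the path. For the whole step, we have a reaction energy that comes to -41.2 kcal/mol in electronic energy between the minima at the two ends of the path at B3LYP-D3(BJ)/def2-SVP in the gas phase.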